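`C[C@H:9]1[O:8][C:4](=O)[CH2:2][CH:5]=[C:7]1c1ccc(Br)cc1`

C2-C4 and C9-O8 are the two bonds that have to break in this step, and no new pair of atoms becomes bonded; the remaining changes are in bond order. C2-C5 rises to a double bond, C7-C9 rises to a double bond, O8-C4 rises to a double bond, and C5-C7 drops to a single bond. The whole change, with labels on the reacting atoms, is `C[C@H:9]1[O:8][C:4](=O)[CH2:2][CH:5]=[C:7]1c1ccc(Br)cc1>>C/[CH:9]=[C:7](\c1ccc(Br)cc1)[CH:5]=[CH2:2].O=[C:4]=[O:8]`.

The starting material is `C[C@H:9]1[O:8][C:4](=O)[CH2:2][CH:5]=[C:7]1c1ccc(Br)cc1`, a cyclic ester with a six-membered ring. Going round that ring from the ring oxygen: O8 is bonded to the carbonyl carbon C4, C4 to the methylene carbon C2, C2 to the alkene carbon C5, C5 through its double bond to C7, C7 to C9, and C9 back to O8. C9 is a stereocentre that carries a methyl group and one hydrogen. C7 carries a para-bromophenyl group and no hydrogen. C5 carries one hydrogen and C2 carries two. C4 holds the carbonyl oxygen outside the ring. The bromine sits on the benzene ring, para to the bond to C7, and that ring has no bond on the list of changes.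

Two molecules come out of the one ring. One is carbon dioxide, `O=[C:4]=[O:8]`, made up of C4, O8 and the carbonyl oxygen. The other is the diene `[CH2:2]=[CH:5]/[C:7](=[CH:9]/C)c1ccc(Br)cc1`, an open chain that runs C2, C5, C7, C9. C2 ends up as the methylene end of the diene, and C5 remains an inner carbon with its one hydrogen. The para-bromophenyl group remains on C7, the other inner carbon. C9 is the far end of the diene, still with its methyl group and its hydrogen, and it is a stereocentre no longer. As drawn, the methyl group and the para-bromophenyl group stand on the same side of the double bond between those two carbons.

55 reactions that we have computed ourselves make up a card of this reaction's class: each, as drawn, a retro-hetero-Diels-Alder loss of carbon dioxide from a 3,6-dihydro-2-pyranone to a diene, each with a path that joins its two ends; all of them are computed here along the path that forms the new stereogenic double bond in the (Z) form, and start from a 3,6-dihydro-2-pyranone with groups at position 6 and on the double bond; the card was counted without this reaction, of which the same holds. A barrier counts from the minimum at the reactant end of the path; all energies are electronic, at ωB97M-V/def2-TZVP//B3LYP-D3(BJ)/def2-SVP in the gas phase. Eight of ten barriers of the card lie between 42.1 kcal/mol and 50.2 kcal/mol; the median, 46.4 kcal/mol, is the estimate for this reaction. With each member left out in turn, the median of the others misses its barrier by 2.9 kcal/mol on the mean and comes within two kcal/mol for 31% of them. This reaction's barrier from the calculation itself is 42.5 kcal/mol. That lies inside the span of the card's middle eight tenths. The estimate is 3.9 kcal/mol too high; this miss is larger than the card's mean error, 2.9 kcal/mol. At the saddle point, for C2-C4 the card's middle eight tenths run from 1.72 Å to 1.79 Å; the median of all, 1.76 Å, is the estimate; the calculated length, 1.76 Å, lies 0.00 Å from it; for C9-O8 the card's middle eight tenths run from 2.19 Å to 2.29 Å; the median of all, 2.25 Å, is the estimate; the calculated length, 2.21 Å, lies 0.04 Å from it. By how far its bonds have changed, this is a central transition state.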